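I look at the drawing before anything else. Here is the step: `O=[C:6]1[O:9][C@H:2]2[CH:8]=[CH:10][C@:3]1(C(F)(F)F)[C:4](Br)=[CH:1]2>>O=[C:6]=[O:9].FC(F)(F)[c:3]1[cH:10][cH:8][cH:2][cH:1][c:4]1Br`. C3 carries the trifluoromethyl group. C4, its neighbour, carries the bromine. C2 carries one hydrogen and is bonded to O9. C6 is a carbonyl carbon, bonded to both O9 and C3. C2 and C3 are the two bridgeheads of the bicycle. Three bridges join them: C6 and O9, then C8 and C10, then C1 and C4.

Now the change itself. C3-C6 breaks. C2-O9 breaks. O9-C6 rises to a double bond, and C6 leaves with its two oxygens as carbon dioxide. The other product has a six-membered carbon ring, with the bromine and the trifluoromethyl group on neighbouring ring carbons.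

As drawn, from left to right, this step is a retro-Diels-Alder loss of carbon dioxide from the bicyclic adduct of a 2-pyrone and an alkyne.

I have three open questions. How high is the saddle point between these two ends? From which starting point do I count it? How much does the number depend on the level of theory?

I need a convention for the energies. For everything below, energies are given in electronic energy at ωB97M-V/def2-TZVP//B3LYP-D3(BJ)/def2-SVP in the gas phase, unless something else is named, and a barrier is counted from the reactant at its lowest located minimum. The saddle point comes out with a barrier of 19.5 kcal/mol in electronic energy above the reactant at its lowest located minimum at ωB97M-V/def2-TZVP//B3LYP-D3(BJ)/def2-SVP in the gas phase.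

Now the starting point. The path itself begins at a minimum of its own. For that start, the calculation has a barrier of 19.5 kcal/mol in electronic energy above the minimum at the reactant end of the path at ωB97M-V/def2-TZVP//B3LYP-D3(BJ)/def2-SVP in the gas phase.

Next I keep the structures and change the level. Keeping the structures of the saddle point and of the minima on both sides as B3LYP-D3(BJ)/def2-SVP gave them, the barrier in electronic energy above the reactant at its lowest located minimum in the gas phase is 14.5 kcal/mol at B3LYP-D3(BJ)/def2-SVP, 12.8 kcal/mol at B3LYP-D3(BJ)/def2-TZVP, 19.8 kcal/mol at M06-2X/def2-TZVP, 18.4 kcal/mol at ωB97X-D/def2-TZVP and 19.5 kcal/mol at ωB97M-V/def2-TZVP.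

I take each level in turn against the level of the geometry. The first comparison stays with one functional: going from B3LYP-D3(BJ)/def2-SVP to B3LYP-D3(BJ)/def2-TZVP//B3LYP-D3(BJ)/def2-SVP, in electronic energy in the gas phase, lowers the barrier, counted from the reactant at its lowest located minimum, by 1.7 kcal/mol. The second changes the functional too: going from B3LYP-D3(BJ)/def2-SVP to M06-2X/def2-TZVP//B3LYP-D3(BJ)/def2-SVP, in electronic energy in the gas phase, raises the barrier, counted from the reactant at its lowest located minimum, by 5.3 kcal/mol. The third does the same with another functional: going from B3LYP-D3(BJ)/def2-SVP to ωB97X-D/def2-TZVP//B3LYP-D3(BJ)/def2-SVP, in electronic energy in the gas phase, raises the barrier, counted from the reactant at its lowest located minimum, by 3.9 kcal/mol.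

Where does the step lead? The step has a reaction energy of -50.7 kcal/mol in electronic energy between the minima at the two ends of the path at ωB97M-V/def2-TZVP//B3LYP-D3(BJ)/def2-SVP in the gas phase. The calculation also has a reaction energy of -55.9 kcal/mol in electronic energy between the minima at the two ends of the path at B3LYP-D3(BJ)/def2-SVP in the gas phase.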